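Reading this drawing, I look at the groups around the ring before anything else: an isopropoxy group on one ring carbon, a methyl group on another, and two oxygens on the sulfur: `CC(C)O[C:8]1=[CH:6][C@H:4](C)[S:7](=O)(=O)[CH2:1]1>>CC(C)O[C:8](/[CH:6]=[CH:4]/C)=[CH2:1].O=[S:7]=O`. As drawn, from left to right, this step is a cheletropic loss of sulfur dioxide from a 3-sulfolene to a diene. The reactant is a ring of five atoms, one sulfur and four carbons. Going round it, S7 is bonded to C1, a plain methylene carbon, and C1 is bonded to C8. C8 carries the isopropoxy group through its oxygen, and the ring's one double bond joins it to C6, which bears a single hydrogen. C6 is bonded to C4, and C4 closes the ring back to S7. C4 is the stereocentre of the molecule: it bears the methyl group and one hydrogen. S7 bears its two oxygens and the two ring carbons, and nothing else. The two carbons on sulfur carry different groups: C1 has two hydrogens, C4 a methyl group and a hydrogen. The isopropoxy group stands on C8, bonded to both C1 and C6. Two bonds break in this step, C4-S7 and C1-S7, and S7 leaves with both of its oxygens as `O=S=O`. C4-C6 rises to a double bond, C8-C1 rises to a double bond, and C6-C8 drops to a single bond. The carbons C1, C8, C6 and C4 stay joined in the same sequence. The open chain `[CH2:1]=[C:8](/[CH:6]=[CH:4]/C)OC(C)C` is the diene: C1 is now a terminal methylene carbon, C8 still holds the isopropoxy group, and C4 is an alkene carbon bearing the methyl group and one hydrogen.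

Counted from the reactant at its lowest located minimum: electronic energies, gas phase, geometries from B3LYP-D3(BJ)/def2-SVP throughout. At M06-2X/def2-TZVP this step's barrier is 29.6 kcal/mol, at ωB97M-V/def2-TZVP 31.2 kcal/mol: a move by +1.6 kcal/mol. Over 477 steps of the class, computed alike, that change has a median of +2.1 kcal/mol; its middle eight tenths run from +1.7 kcal/mol to +2.7 kcal/mol: this step lies under the lower end of that span. What to allow for on a next step of this class computed alike: 0.6 kcal/mol around the barrier at M06-2X/def2-TZVP with the class's median added, as in eight of ten or more of these steps. For this step too the sum came within the allowance: 31.7 kcal/mol, 0.5 kcal/mol from its barrier at ωB97M-V/def2-TZVP.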